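Start with the axis: each molecule here has one single bond with a ring on either side, and the action lives in the atoms flanking that bond. The step, each time, is the passage of two joined aromatic rings through a common plane. Every bond stays in place along the way, and start and end are drawn alike. Both geometries and energies were obtained with OrbMol v2 (a neural network potential). Now the drawings, read one at a time, first the rings on the axis and then what sits beside it.

First up is `c1cccc(-c2[n:7][c:6](-[c:5]3[cH:1]ccc[c:2]3[CH3:3])[c:4](c(N)n2)CN)c1`, case A, where C5-C6 joins a pyrimidine ring to a benzene ring. Next to the axis of case A, C4 bears a methylene carbon, N7 is bare, C2 bears a methyl group and C1 bears a hydrogen. Further round, the pyrimidine holds an amino group and a phenyl group, and another amino group ends the side chain at C4.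

Next is `c1(c[c:12]([c:14](-[c:10]2[c:15]3c(o[n:8]2)cc(OC)c[cH:13]3)[cH:9]c1Cl)OC)OC`, case B, where C10-C14 joins a benzisoxazole to a benzene ring that also carries chlorine and another methoxy group. Around C10-C14 of case B, C12 bears a methoxy group, C9 bears a hydrogen, C15 belongs to a fused ring and N8 is bare. The benzene part of the benzisoxazole has a methoxy group of its own, well away from the axis.

Last is `c1ccncc1[CH2:21][n:23]1nn[n:16][c:20]1-[c:17]1[c:19](c(OC)cc[cH:22]1)OC`, case C, where C20-C17 joins a tetrazole ring to a benzene ring with another methoxy group next to C19. Of the four atoms beside the axis of case C, N23 bears a methylene carbon, N16 is bare, C19 bears a methoxy group and C22 bears a hydrogen. That side chain leads on to a pyridine ring.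

How do the barriers rank, from lowest to highest? The molecules differ in more than the groups next to the axis. With that in mind, I follow each turn by holding one ring still and swinging the other about the axis, noting which flanking atoms meet.

In the pyrimidine example, the pairs go like this. At the top C2 of case A faces N7 and C1 faces C4. The twist about C5-C6 of case A reads 13° at the top, against about 65° at the outset and about 65° at the finish. Where C2 of case A passes N7, H3···N7 closes to 2.42 Å at the top.

The benzisoxazole gets the same treatment. At the top C15 of case B faces C9 and N8 faces C12. The angle between the two ring planes of case B is about 50° at the outset, 0° at the top and about 50° at the finish. Where C15 of case B passes C9, the nearest approach is H13···H9 at 1.85 Å.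

Then the tetrazole, with its ring of four nitrogens and one carbon. Going through the plane brings N23 of case C past C22 and N16 past C19. At the outset the angle between the two ring planes of case C is about 75°, at the top 4°, at the finish about 90°. Where N23 of case C passes C22, H21···H22 closes to 2.03 Å at the top.

That settles the geometry, and a line on the level of theory goes here. The potential stands in for ωB97M-V/def2-TZVPD. Now for the energies. The zero is the starting form, with gas-phase electronic energy. The pyrimidine turn takes a climb of 14.0 kcal/mol to the saddle point for case A. Each barrier comes from one starting conformer only. The end of case A lies at 0.3 kcal/mol against the start, which counts as level.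

The benzisoxazole turn comes with a 3.0 kcal/mol barrier for case B. End minus start of case B is 0.0 kcal/mol, too little to call one the lower.

The tetrazole turn takes a climb of 8.2 kcal/mol to the saddle point for case C. The step of case C ends 3.5 kcal/mol above its start.

A note on the search before the ranking. Each molecule has a single located saddle point here, and others may exist. Lining up the barriers answers the question from earlier. From the lowest barrier to the highest the order is case B, case C, case A.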